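`CC/[C:3](=[N:5]\C)[C:4](C)=[N+:1]=[N-:7]>>CC[c:3]1[n:5](C)[n:7][n:1][c:4]1C`

`C/[N:5]=[C:3](\C1CCC1)[C:4](C)=[N+:1]=[N-:7]>>C[n:5]1[c:3](C2CCC2)[c:4](C)[n:1][n:7]1`

The pair shown is made of two reactions of a single class: from left to right as drawn, a ring closure of an alpha-diazoimine to a 1,2,3-triazole each time.

One swap separates the two: the ethyl member has an ethyl group on C3, and the cyclobutyl member has a cyclobutyl group there, a ring of four carbons attached through one of its ring carbons. The top line is the ethyl member, the second line the cyclobutyl member. Left-hand side of both: an open chain. C3 carries the varied group, a double bond to N5 and a single bond to C4. N5 carries a methyl group. C4 carries a methyl group and the diazo unit, with N1 bound to C4 and N7 as the terminal nitrogen. Right-hand side of both: a neutral triazole, a ring of five atoms. Ring order: C3, N5, N7, N1, C4. The one new bond is N5-N7, and it closes the ring. No bond is gone outright. In the drawn ring, N5-C3 and C4-N1 each drop to a single bond and C3-C4 rises to a double bond. The varied group sits directly on C3 on both sides, an atom whose bonds change, and C3 is next to N5, one end of the new bond.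

One definition serves both members: right-hand side less left-hand side, taken between the reactant and the product, each at its lowest located minimum; structures are not part of the comparison: reactants and products are the gas-phase ones in both media; the reaction energies compared are electronic ones, from the single level B3LYP-D3(BJ)/def2-SVP; lower means further towards the negative; at 1.0 kcal/mol or less apart, two reaction energies are too close to call.

For the reaction energy in the gas phase the calculation returns -26.0 kcal/mol for the ethyl member and -27.9 kcal/mol for the cyclobutyl member; the cyclobutyl member's reaction energy is the lower of the two, by 1.9 kcal/mol.

In a conductor-like polarizable continuum model of toluene, -28.4 kcal/mol is computed as the reaction energy of the ethyl member, -30.2 kcal/mol as that of the cyclobutyl member; the difference comes to 1.8 kcal/mol, and the lower value belongs to the cyclobutyl member.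

The cyclobutyl member's reaction energy less the ethyl member's equals the energy of an exchange on paper, in which the cyclobutyl member's reaction runs forwards and the ethyl member's backwards.

From the gas phase to the conductor-like model of toluene, -2.4 kcal/mol is the shift of the ethyl member's reaction energy and -2.3 kcal/mol that of the cyclobutyl member's; the difference was -1.9 kcal/mol and becomes -1.8 kcal/mol: a change of 0.1 kcal/mol.

Within the class (31 counted pairs from 31 reactions), signs aside, the median is 2.3 kcal/mol for a reaction energy's shift and 0.5 kcal/mol for a difference's change, and 0.8 kcal/mol bounds the change in eight pairs out of ten; a lower member is named in the gas phase in 23 pairs; in the conductor-like model of toluene that member stays lower in 23, gives way in none, and the call is too close in none; that count includes this pair.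

In the case of one more pair from this class, the difference in the gas phase is kept as the estimate in the conductor-like model of toluene, with 0.8 kcal/mol either way covering eight cases out of ten; the ranking is kept in 23 of 23 ranked pairs; for a single reaction energy the median shift is 2.3 kcal/mol, two times the difference's 0.5 kcal/mol or more; whether the continuum model is right in itself, these counts do not say.

This pair's own difference changes by 0.1 kcal/mol between the two settings, within the rule's 0.8 kcal/mol; and the cyclobutyl member keeps the lower reaction energy from the gas phase to the conductor-like model of toluene.

How often such an estimate holds was counted on some computed cases of the class; for further cases it may hold less often.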